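Question: for the hydrogen shift that turns `N[CH2:8][CH:2]=[C:1]=O` into `N/C=C/C=O`, how high is the barrier, and how does that number depend on the level at which it is evaluated?

Answer. One bond has to be made and one has to be broken: C1-H8 forms and C8-H8 breaks. With labels the step is `N[CH2:8][CH:2]=[C:1]=O>>N/[CH:8]=[CH:2]/[CH:1]=O`. In the reactant, H8 sits on C8, the carbon that also carries the amino group. C8 is joined to C2, and C2 is joined to C1, the carbon that bears the oxygen. H8 leaves C8 and arrives at C1, two carbons along the chain. The carbon skeleton adjusts in the same step. C8-C2 rises to a double bond. C2-C1 drops to a single bond. C1 keeps its double bond to oxygen and now holds the former H8, which makes it an aldehyde carbon. At the saddle point the reacting atoms C8, C2, C1 and H8 form a ring of four atoms.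

The saddle point and the minima on both sides of it were optimised at B3LYP-D3(BJ)/def2-SVP in the gas phase. The two other levels are single points on those structures.

Two things are open. How high is the climb at the level of the geometries? What does going from that level to each of the others do to it?

A convention comes before any energy: what follows is electronic energy at B3LYP-D3(BJ)/def2-SVP in the gas phase wherever nothing else is named, with each barrier counted from the minimum at the reactant end of the path.

The shifts are taken in turn, beginning with the level that has the same basis set. For this saddle point the calculation finds that, in electronic energy in the gas phase, the change from B3LYP-D3(BJ)/def2-SVP to B3LYP/def2-SVP//B3LYP-D3(BJ)/def2-SVP moves the barrier, counted from the minimum at the reactant end of the path, by 0.4 kcal/mol, which counts as about the same. The other level has its own basis set as well, and here, in electronic energy in the gas phase, the change from B3LYP-D3(BJ)/def2-SVP to ωB97M-V/def2-TZVP//B3LYP-D3(BJ)/def2-SVP raises the barrier, counted from the minimum at the reactant end of the path, by 6.2 kcal/mol.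

Now the barriers themselves, in the same order of levels: keeping the structures of the saddle point and of the minima on both sides as B3LYP-D3(BJ)/def2-SVP gave them, the barrier in electronic energy above the minimum at the reactant end of the path in the gas phase is 43.7 kcal/mol at B3LYP-D3(BJ)/def2-SVP, 44.1 kcal/mol at B3LYP/def2-SVP and 49.9 kcal/mol at ωB97M-V/def2-TZVP.

What remains is the energy of the product end relative to the reactant end. The level of the geometries yields a reaction energy in electronic energy between the minima at the two ends of the path at B3LYP-D3(BJ)/def2-SVP in the gas phase that comes to -15.7 kcal/mol. The second level in the sequence has a reaction energy in electronic energy between the minima at the two ends of the path at B3LYP/def2-SVP//B3LYP-D3(BJ)/def2-SVP in the gas phase that comes to -15.6 kcal/mol. For the third level the single points give a reaction energy in electronic energy between the minima at the two ends of the path at ωB97M-V/def2-TZVP//B3LYP-D3(BJ)/def2-SVP in the gas phase that comes to -11.6 kcal/mol.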